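`C[C@H:3]1[N:6]=[N:9][CH2:4][CH:1]=[C:7]1C(=O)C(F)(F)F>>C/[CH:3]=[C:7](/C(=O)C(F)(F)F)[CH:1]=[CH2:4].[N:6]#[N:9]`

`C[C@@H:3]1[N:6]=[N:9][CH2:4][CH:1]=[C:7]1Br>>C/[CH:3]=[C:7](/Br)[CH:1]=[CH2:4].[N:6]#[N:9]`

The two reactions shown share their class: either one, taken from left to right as drawn, is a retro-Diels-Alder loss of dinitrogen from a 3,6-dihydropyridazine to a diene.

The trifluoroacetyl member and the bromo member start from the same kind of molecule: a six-membered ring with two adjacent nitrogens joined by a double bond, a methyl-bearing ring carbon on one nitrogen and a ring methylene on the other. The atom labels are shared as well. On the left-hand side of each reaction stands that one ring; on the right-hand side stand two molecules, an open-chain diene and dinitrogen. Two bonds break in each reaction: C3-N6 and C4-N9. C3-C7 rises to a double bond, C1-C4 rises to a double bond, and C7-C1 drops to a single bond. N6-N9, drawn double on the left, is a triple bond on the right. The one group that differs sits on C7: the trifluoroacetyl member carries a trifluoroacetyl group there, attached through its carbonyl carbon, and the bromo member carries a bromine atom. On the left-hand side, C7 is a ring carbon bonded to C3, which holds one of the bonds that break. On the right-hand side, the group is on C7 as an inner carbon of the diene, between C3 and C1. C7 has no bond to nitrogen, and it is an end of both C3-C7 and C7-C1.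

The four numbers rest on the structures optimised in the gas phase; lower means more negative or less positive, and a lower member is named only where the two differ by more than 1.0 kcal/mol; for both members the reaction energy is taken between the separate, relaxed molecules of the two sides, right-hand side less left-hand side; neither the kind of energy nor the level changes: each number is an electronic reaction energy at B3LYP-D3(BJ)/def2-SVP.

The trifluoroacetyl member has a reaction energy of -27.4 kcal/mol in the gas phase, the bromo member one of -31.2 kcal/mol: the bromo member is lower in reaction energy by 3.8 kcal/mol.

In a conductor-like polarizable continuum model of acetonitrile, -24.1 kcal/mol is computed as the reaction energy of the trifluoroacetyl member, -28.5 kcal/mol as that of the bromo member; the two differ by 4.4 kcal/mol, with the bromo member the lower.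

The difference, the bromo member's reaction energy less the trifluoroacetyl member's, is itself a reaction energy: that of a formal exchange, the bromo member's reaction run forwards and the trifluoroacetyl member's run backwards.

The shifts from the gas phase to the conductor-like model of acetonitrile are +3.3 kcal/mol (the trifluoroacetyl member) and +2.7 kcal/mol (the bromo member); the difference reads -3.8 kcal/mol in the gas phase and -4.4 kcal/mol in the conductor-like model of acetonitrile and so changes by 0.6 kcal/mol.

In this class, where 315 pairs of 253 reactions are counted, the median sizes are 3.2 kcal/mol for the shift of a reaction energy and 0.4 kcal/mol for the change of a difference; in eight pairs out of ten the change stays at 0.8 kcal/mol or less; 240 pairs can be ranked in the gas phase, and in the conductor-like model of acetonitrile the ranking is unchanged in 221, reversed in 1 and lost, as too close, in 18; this pair is part of that count.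

For one more pair from the class, take the difference in the conductor-like model of acetonitrile to be its value in the gas phase: within 0.8 kcal/mol of that value eight times out of ten; the lower member stays the lower in 221 of 240 pairs that can be ranked; single reaction energies are shifted at least twice as much, 3.2 kcal/mol against 0.4 kcal/mol in the median; the accuracy of the continuum model is not what these counts test.

This pair's own difference changes by 0.6 kcal/mol between the two settings, within the rule's 0.8 kcal/mol; the bromo member stays the lower member, in the gas phase and in the conductor-like model of acetonitrile.

How often such an estimate holds was counted on some computed cases of the class; for further cases it may hold less often.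

B3LYP-D3(BJ)/def2-SVP puts the gas-phase reaction energies too high: on the same geometries ωB97M-V/def2-TZVP gives -33.3 kcal/mol for the trifluoroacetyl member and -36.1 kcal/mol for the bromo member.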